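Groups at the reacting atoms, read straight off the drawing: `Fc1ccccc1[C:4]#[N+:3][S-:5].c1csc([C:8]#[CH:7])c1>>Fc1ccccc1-[c:4]1[n:3][s:5][c:8](-c2cccs2)[cH:7]1`. On the left of the arrow stands the nitrile sulfide `Fc1ccccc1[C:4]#[N+:3][S-:5]`. Its reacting chain runs C4, N3, S5, with C4 joined to N3 by a triple bond, a formal plus charge on N3 and a formal minus charge on S5. C4 bears a fluorophenyl group. The fluorine stands ortho, on the ring carbon next to the one bonded to C4. S5 is the end of the chain and carries nothing else. Beside it stands the alkyne `[CH:7]#[C:8]c1cccs1`, with C7 and C8 joined by a triple bond. C7 is the terminal carbon and carries one hydrogen. C8 carries a thiophene ring, bonded through the ring carbon next to the ring sulfur. Note to self: keep the two sulfurs apart. S5 is the reacting one, and the thiophene sulfur stays an unchanged ring member two bonds away from C8. The step drawn here, read from left to right, is a 1,3-dipolar cycloaddition of a nitrile sulfide to an alkyne.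

The product is `Fc1ccccc1-[c:4]1[cH:7][c:8](-c2cccs2)[s:5][n:3]1`. Its new ring is an isothiazole and has five members. Walking round it with the labels gives C4, N3, S5, C8, C7 and back to C4. Two bonds form: C4-C7 and S5-C8. So the nitrile carbon joins the alkyne carbon that carries the hydrogen, and the sulfur end joins the alkyne carbon that carries the thiophene. No bond breaks as drawn, and the nitrogen-sulfur bond is there on both sides of the arrow. C4-N3, triple in the nitrile sulfide, stands as a ring bond in the product, and C7-C8, triple in the alkyne, does too. The formal charges on N3 and S5 are gone from the drawing of the product. Each substituent stays on its atom: the fluorophenyl group on C4, the thiophene on C8, the hydrogen on C7. In the new ring, C7 stands between the two carbons that bear these groups, and N3 stands between C4 and S5. S5 ends up bonded to N3 and C8. Every atom of both molecules is in the product, and nothing leaves. The product holds three rings: the fluorinated benzene, the thiophene and the new one.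

Energies are electronic, at B3LYP-D3(BJ)/def2-SVP in the gas phase, counted from the complex of the two partners; how far a bond has come means the share made of its change in Wiberg bond order between the path's two ends. 18.0 kcal/mol up to the saddle point, -67.3 kcal/mol from end to end of the path. The saddle point in numbers: C4-C7 2.25 Å (bond order 0.25) and S5-C8 2.87 Å (bond order 0.18). On the mean the two forming bonds have come 18% of their way at the saddle point; the 205 steps of its class computed alike show a median of 18%, eight of ten between 16% and 20%: this step lies inside that span. These steps split at their median reaction energy, -75.4 kcal/mol: the more downhill half has its saddle points at a median of 17%, the other half at 19%: in this class the bonds have come less far at the saddle points of the more downhill steps; this step is of the less downhill half. Its class beside two others computed alike, in the order of their median reaction energies; each gives that median and the median of how far the bonds have come at the saddle points: this step's class, 205 steps: -75.4 kcal/mol, 18%; a 1,3-dipolar cycloaddition of a diazo compound to an alkene, 657 steps: -23.3 kcal/mol, 34%; an electrocyclic ring opening of a cyclobutene, 210 steps: -9.5 kcal/mol, 45%. A next step of this step's class has 2 points to allow for around the class's median: eight of ten or more of its steps keep within that; less far the more downhill that next step is. This step's reaction energy is better taken from ωB97M-V/def2-TZVP, which on the same geometries gives -76.5 kcal/mol. At ωB97M-V/def2-TZVP the median reaction energy for this step's class would be about -83 kcal/mol in place of -75.4 kcal/mol. At ωB97M-V/def2-TZVP the median reaction energy for the 1,3-dipolar cycloaddition of a diazo compound to an alkene would be about -31 kcal/mol in place of -23.3 kcal/mol.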